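`O=[S@:3]1[O:2][CH2:8][CH:5]=[CH:6][C@@H:9]1c1ccccn1>>O=[S:3]=[O:2].c1ccc(/[CH:9]=[CH:6]/[CH:5]=[CH2:8])nc1`

`CC(=O)c1ccc([C@H:9]2[CH:6]=[CH:5][CH2:8][O:2][S@@:3]2=O)cc1>>CC(=O)c1ccc(/[CH:9]=[CH:6]/[CH:5]=[CH2:8])cc1.O=[S:3]=[O:2]`

Read from left to right, both reactions drawn here are of one class: each is a retro-hetero-Diels-Alder loss of sulfur dioxide from a sultine to a diene.

What stays the same in the 2-pyridyl member and the 4-acetylphenyl member is the ring itself: six atoms, running S3, O2, C8, C5, C6, C9 and back to S3. S3 carries one further oxygen, drawn with a double bond, and that oxygen stays on sulfur. C8 is a plain methylene, and C5 and C6 are the two alkene carbons.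

The bond changes as drawn are the same in both members. Two ring bonds break, C9-S3 and C8-O2, and no bond forms between atoms that were apart. Among the bonds already there, C6-C5 drops to a single bond, while C9-C6, C5-C8 and O2-S3 each rise to a double bond.

The one group that is changed sits on C9, the ring carbon that loses its bond to S3. In the 2-pyridyl member it is a pyridine ring, joined to C9 through the carbon next to the ring nitrogen. In the 4-acetylphenyl member it is a benzene ring joined to C9, with an acetyl group on the ring carbon opposite that join.

What leaves is sulfur dioxide, built from S3, O2 and the further oxygen. What remains is an open chain of four carbons, C9, C6, C5 and C8, with a methylene end at C8, the group still on C9, and the C9-C6 double bond drawn trans.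

For either member a barrier is the height above the reactant at its lowest located minimum; no structure is optimised anew for either level: the geometries are those of B3LYP-D3(BJ)/def2-SVP; a gap is called only where it is larger than 1.0 kcal/mol; the kind of energy and the medium stay the same throughout: electronic energy, in the gas phase.

The barriers at B3LYP/def2-SVP are 15.2 kcal/mol for the 2-pyridyl member and 16.5 kcal/mol for the 4-acetylphenyl member; the 2-pyridyl member's is the lower by 1.3 kcal/mol.

At B3LYP-D3(BJ)/def2-SVP the calculation gives 16.0 kcal/mol for the 2-pyridyl member and 17.3 kcal/mol for the 4-acetylphenyl member: the two lie 1.3 kcal/mol apart, and the 2-pyridyl member has the lower barrier.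

Set against B3LYP/def2-SVP, B3LYP-D3(BJ)/def2-SVP moves the 2-pyridyl member's barrier by +0.8 kcal/mol and the 4-acetylphenyl member's by +0.8 kcal/mol; the gap, the 4-acetylphenyl member's barrier less the 2-pyridyl member's, stays at +1.3 kcal/mol: no move, to the tenth.

Over 240 counted pairs, made of 221 reactions of this class, the median size of a barrier's move is 0.4 kcal/mol, that of a gap's move 0.2 kcal/mol; 0.6 kcal/mol or less holds for eight of ten gaps; counted over the 113 pairs whose gap is called at B3LYP/def2-SVP: the same order at B3LYP-D3(BJ)/def2-SVP in 105, the other order in none, too close to call in 8; this pair is one of those counted.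

As for a further pair of this class, the estimate of the gap at B3LYP-D3(BJ)/def2-SVP is the gap at B3LYP/def2-SVP, to within 0.6 kcal/mol in eight cases of ten; against a gap's 0.2 kcal/mol, a barrier's own median move is 0.4 kcal/mol: twice as much or more; what is counted is how the change of level carries through a pair, not the error of either level.

The gap of this pair moves by 0.0 kcal/mol, which lies within the 0.6 kcal/mol of eight in ten; and the order stands: the lower barrier is the 2-pyridyl member's at B3LYP/def2-SVP and at B3LYP-D3(BJ)/def2-SVP.

How often such an estimate holds was counted on some computed cases of the class; for further cases it may hold less often.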